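The question is what barrier, what lengths of the two changing bonds and what kind of transition state belong to the step `N#CC/[CH:3]=[CH:8]/[O:5][CH2:4][C:2]#[CH:1]>>N#CC[C@@H:3]([CH:1]=[C:2]=[CH2:4])[CH:8]=[O:5]`.

The forecaster could see the structures, the bonds that change, the level, the medium and the question; it could see no number of the calculation. In the reactant a double bond joins C3 and C8, C8 carries O5, and O5 carries the methylene carbon C4. C4 is attached to C2, and C2 is triple-bonded to the terminal carbon C1. C3 also bears a methylene group with the cyano group on it. In the product C3 is a stereocentre that holds C1, the aldehyde carbon C8 and that same methylene group. So C3-C1 forms and O5-C4 breaks in the same step. C8-O5 rises to a double bond, C3-C8 drops to a single bond and C4-C2 rises to a double bond. The triple bond C2-C1 becomes a double bond, which leaves C1, C2 and C4 as an allene. The step drawn here, read from left to right, is a propargyl Claisen-type [3,3]-sigmatropic rearrangement to an allene.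

The forecaster reasoned that the substituent on C3 should matter only modestly. It assumed that the cyano group would act inductively from a distance, so that it would neither help nor hinder the transition state strongly. The forecaster thought that bonding at C1 would require the alkyne to bend, and it thought that C3 and C1 would be two relatively unpolarized carbons. The barrier should therefore sit somewhat above that of a simple allyl analogue. Counting from the extended lowest conformer should add a further cost for folding into the cyclic arrangement. At the transition state the forecaster pictured a forming C3-C1 bond that would still be long in a loosely bound array. The breaking O5-C4 bond should be clearly stretched at that point. The forecaster judged that both partial bonds would lie roughly midway between bonded and broken, and it concluded that the transition state would be central.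

For the step itself, energies are given in free energy (low modes after Grimme, 1 atm) at ωB97M-V/def2-TZVP//B3LYP-D3(BJ)/def2-SVP in the gas phase, unless something else is named, and a barrier is counted from the reactant at its lowest located minimum. Across the two sides, the balance comes to a reaction energy of -24.4 kcal/mol in free energy (low modes after Grimme, 1 atm) between the separate, relaxed molecules of the two sides at ωB97M-V/def2-TZVP//B3LYP-D3(BJ)/def2-SVP in the gas phase. The climb from the reactant comes out as a barrier of 30.4 kcal/mol in free energy (low modes after Grimme, 1 atm) above the reactant at its lowest located minimum at ωB97M-V/def2-TZVP//B3LYP-D3(BJ)/def2-SVP in the gas phase. The blind forecast of 32.0 kcal/mol for the barrier in free energy (low modes after Grimme, 1 atm) above the reactant at its lowest located minimum at ωB97M-V/def2-TZVP//B3LYP-D3(BJ)/def2-SVP in the gas phase lies 1.6 kcal/mol over the calculated value and counts as a hit.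

The transition state on this path has a single imaginary frequency of 492i cm-1. At that point the reacting atoms form a ring of six atoms. For the new carbon-carbon bond, the optimised structures have C3-C1 measuring 1.52 Å at the product end of the path and C3-C1 measuring 2.24 Å at the transition state. The forecast of 2.20 Å for C3-C1 is 0.04 Å shorter than the calculated value and counts as a hit. On the oxygen side, the calculation has O5-C4 measuring 1.42 Å at the reactant end of the path and O5-C4 measuring 1.85 Å at the transition state. The forecast of 1.95 Å for O5-C4 is 0.10 Å longer than the calculated value and counts as a hit. As for the motion across the top of the barrier, C3-C1 makes up 44% of the stretching of the two forming and breaking bonds in the imaginary mode, and O5-C4 makes up 56% of the stretching of the two forming and breaking bonds in the imaginary mode.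

The look of the transition state comes next. Charges are IAO charges and bond orders are Wiberg bond orders in the IAO basis, at B3LYP-D3(BJ)/def2-SVP. In these terms the two bonds that form and break stand as C3-C1 with a bond order of 0.32 at the transition state and O5-C4 with a bond order of 0.48. The ring bonds that stay in place have C8-O5 with a bond order of 1.39 and C4-C2 with a bond order of 1.38, along with C3-C8 with a bond order of 1.48 and C2-C1 with a bond order of 2.45. Set against the two ends of the path, C3-C1 stands at 32% of its change in bond order, and O5-C4 stands at 49% of its change in bond order. The two forming and breaking bonds have made 41% of their change in bond order on average. The blind forecast that the transition state would be central holds: the transition state is central.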